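Let us begin with the ring of six atoms in which the bonds change, and put the step on the board: `C/[CH:1]=[CH:2]/[CH:4]=[CH2:3].C1COC([CH:9]=[O:6])O1>>C[C@H:1]1[CH:2]=[CH:4][CH2:3][C@@H:9](C2OCCO2)[O:6]1`. We walk round that ring from C1 through C2, C4 and C3 to C9 and O6, and back to C1. C1 carries the methyl group, and C3 is the methylene end of the chain. C9 is the aldehyde carbon, O6 is its oxygen, and C9 also carries the five-membered ring with two oxygens in it.

The step drawn here, read from left to right, is a hetero-Diels-Alder reaction of a diene with a heterodienophile.

Reading the two sides of the arrow, C3-C9 forms and C1-O6 forms. C9-O6 drops to a single bond. C2-C1 drops to a single bond, C3-C4 drops to a single bond, and C4-C2 rises to a double bond. The shape at the saddle point is endo.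

How high is that saddle point? From where do we count it? And what becomes of the height when the structures stay as they are and the level of theory is swapped?

Before we write a height down, we fix the convention: unless the sentence names something else, read every energy as electronic energy at ωB97M-V/def2-TZVP on geometries from B3LYP-D3(BJ)/def2-SVP in the gas phase and every barrier as measured from the separated molecules. On that footing the calculation gives a barrier that comes to 16.4 kcal/mol in electronic energy above the separated molecules at ωB97M-V/def2-TZVP//B3LYP-D3(BJ)/def2-SVP in the gas phase.

Now the starting point. The same saddle point also carries a barrier that comes to 18.0 kcal/mol in electronic energy above the complex of the two partners at ωB97M-V/def2-TZVP//B3LYP-D3(BJ)/def2-SVP in the gas phase.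

We can also ask how far apart the two zeros lie at the level that built the geometries. Counted from the complex of the two partners the barrier in electronic energy at B3LYP-D3(BJ)/def2-SVP in the gas phase is 3.8 kcal/mol higher than counted from the separated molecules. The depth of the complex is no sharp number here: in a double-zeta basis close partners borrow each other's basis functions, and that lowers both the complex and the transition state by a few kcal/mol against the separated molecules.

Next comes the level of theory, with the separated molecules as our zero again. Keeping the structures of the saddle point and of the minima on both sides as B3LYP-D3(BJ)/def2-SVP gave them, the barrier in electronic energy above the separated molecules in the gas phase is 10.5 kcal/mol at B3LYP-D3(BJ)/def2-SVP, 12.7 kcal/mol at M06-2X/6-31G(d), 16.2 kcal/mol at ωB97X-D/6-311+G(d,p), 13.7 kcal/mol at ωB97X-D/def2-SVP and 16.4 kcal/mol at ωB97M-V/def2-TZVP. How far does each of the others sit from the level of the geometries? With B3LYP-D3(BJ)/def2-SVP as the reference, M06-2X/6-31G(d)//B3LYP-D3(BJ)/def2-SVP gives a barrier, counted from the separated molecules, that is 2.2 kcal/mol higher, in electronic energy in the gas phase. Next, with B3LYP-D3(BJ)/def2-SVP as the reference, ωB97X-D/def2-SVP//B3LYP-D3(BJ)/def2-SVP gives a barrier, counted from the separated molecules, that is 3.2 kcal/mol higher, in electronic energy in the gas phase. Finally, with B3LYP-D3(BJ)/def2-SVP as the reference, ωB97X-D/6-311+G(d,p)//B3LYP-D3(BJ)/def2-SVP gives a barrier, counted from the separated molecules, that is 5.7 kcal/mol higher, in electronic energy in the gas phase.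

Where does the step lead? At the far end of the path stands the product, `C[C@H]1C=CC[C@@H](C2OCCO2)O1`. The step has a reaction energy of -24.3 kcal/mol in electronic energy between the minima at the two ends of the path at B3LYP-D3(BJ)/def2-SVP in the gas phase. The calculation gives a reaction energy of -26.9 kcal/mol in electronic energy between the minima at the two ends of the path at ωB97M-V/def2-TZVP//B3LYP-D3(BJ)/def2-SVP in the gas phase.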